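Which groups sit on or next to the reacting atoms as drawn? The step reads `N#Cc1ccc([C:7]#[N+:5][N-:3][CH:6]=[CH2:2])cc1>>N#Cc1ccc([C:7]2=[N:5][N:3]=[CH:6][CH2:2]2)cc1`.

The step drawn here, read from left to right, is a 1,5-electrocyclisation of an N-vinyl nitrile imine.

C7 stands at one end of the reacting chain and bears no hydrogen. It carries a benzene ring, and on the opposite ring carbon, para to C7, sits a cyano group. That cyano group is a second carbon-nitrogen triple bond in the molecule, and it takes no part in the step as drawn. C7 is joined by a triple bond to N5, which bears a formal positive charge. N5 is bonded to N3, which bears a formal negative charge. N3 carries the vinyl group: C6 with one hydrogen, double-bonded to C2, a methylene end with two hydrogens. The reacting atoms therefore run in an open chain, C7, N5, N3, C6, C2, with C7 and C2 as its two ends.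

Which bonds change along this chain? C7-C2 forms and joins the two ends. C6-C2 drops to a single bond. N3-C6 rises to a double bond. C7-N5 drops from a triple bond to a double bond. No hydrogen moves in the step: C6 keeps its one and C2 its two.

What is new in the product? It holds a five-membered ring of three carbons and two nitrogens, with two carbon-nitrogen double bonds in the ring and a methylene group as its one saturated member. The benzene ring hangs on this new ring, and no formal charge remains.

Gas phase, electronic energies, barriers from the reactant at its lowest located minimum; the geometries come from B3LYP-D3(BJ)/def2-SVP. This step's barrier is 18.4 kcal/mol at B3LYP-D3(BJ)/def2-SVP and 13.7 kcal/mol at ωB97M-V/def2-TZVP: it moves by -4.7 kcal/mol. That move has a median of -3.3 kcal/mol in its class (99 steps computed alike) and runs from -4.6 kcal/mol to -2.9 kcal/mol in eight of ten: this step lies under the lower end of that span. The barrier at B3LYP-D3(BJ)/def2-SVP with the class's median added came within 1.3 kcal/mol of the barrier at ωB97M-V/def2-TZVP in eight of ten or more of these steps: allow for as much on a next step of the class. For this step the sum is 15.1 kcal/mol and the barrier at ωB97M-V/def2-TZVP 13.7 kcal/mol: 1.4 kcal/mol apart, outside the allowance; without the median added the miss is 4.7 kcal/mol; this step is itself among the 99 steps counted.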